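`C=CC[N+:7](=[CH2:1])[O-:6].CC(=O)N[CH:9]=[CH2:3]`

An allyl group sits on N7 and an acetamido group, bound through its nitrogen, sits on C9 in the reaction as drawn, `C=CC[N+:7](=[CH2:1])[O-:6].CC(=O)N[CH:9]=[CH2:3]>>C=CC[N:7]1[CH2:1][C@H:9](NC(C)=O)[CH2:3][O:6]1`. As drawn, from left to right, this step is a 1,3-dipolar cycloaddition of a nitrone to an alkene. In the nitrone `C=CC[N+:7](=[CH2:1])[O-:6]`, N7 carries a formal positive charge and a double bond to the methylene carbon C1, and O6, singly bonded to N7, carries a formal negative charge. In the alkene `[CH2:3]=[CH:9]NC(C)=O`, C9 also bears one hydrogen and is double-bonded to C3, a methylene end. Two bonds form: C1-C9 joins the methylene carbon of the nitrone to the substituted alkene carbon, and O6-C3 joins the nitrone oxygen to the methylene end of the alkene. C1-N7 drops to a single bond, and C9-C3 drops to a single bond. The product `C=CC[N:7]1[CH2:1][C@H:9](NC(C)=O)[CH2:3][O:6]1` has a five-membered ring, running N7, C1, C9, C3, O6, and carries no formal charges. C9 is a stereocentre in the product, drawn with one defined configuration. Barriers are told in electronic energy, at B3LYP-D3(BJ)/def2-SVP; a solvent model enters by single points alone, on the geometries optimised in the gas phase; the zero of every barrier is the separated molecules. For this step the calculation gives a barrier of 10.3 kcal/mol in the gas phase and of 13.8 kcal/mol in a conductor-like polarizable continuum model of acetonitrile, and the shift is +3.5 kcal/mol. Among the steps counted for the class, 489 in all, the shifts centre on a median of +3.0 kcal/mol, with eight of ten inside +1.6 kcal/mol to +4.4 kcal/mol; this step, itself counted, lies within that span. If a further step of this class is in question, the barrier in the conductor-like model of acetonitrile is estimated as the one in the gas phase plus 3.0 kcal/mol, in most cases within 1.4 kcal/mol, the span's greatest distance from the median; what the margin covers is the shift's spread among the counted steps, not a model's error. Carried out on this step, the rule gives 10.3 kcal/mol plus 3.0 kcal/mol, that is 13.3 kcal/mol; the calculation in the conductor-like model of acetonitrile gives 13.8 kcal/mol, and that leaves 0.5 kcal/mol, inside the margin; the barrier in the gas phase, left as it is, lies 3.5 kcal/mol from the value computed in the conductor-like model of acetonitrile.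

How often such an estimate holds was counted on some computed cases of the class; for further cases it may hold less often.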